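What can the drawings settle before any energy is known? The first reaction runs `c1ccc([N+:1](=[CH2:3])[O-:6])cc1.C/[CH:4]=[CH:9]\OC(F)(F)F>>C[C@@H:4]1[O:6][N:1](c2ccccc2)[CH2:3][C@@H:9]1OC(F)(F)F`. The second keeps the alkene `C/[CH:4]=[CH:9]\OC(F)(F)F` and swaps the nitrone for `COC(=O)C[N+:1](=[CH2:3])[O-:6]`. In both, C3 bonds to C9 and O6 bonds to C4, and a ring of five atoms closes through N1. Two bonds form, and C3-N1 and C9-C4 each drop to a single bond. The alkene carries its methyl group on C4 and its trifluoromethoxy group on C9 in both reactions. The one thing that differs is the group on N1: phenyl in one member, (methoxycarbonyl)methyl in the other. N1 forms no new bond of its own; it stands next to C3 and O6, the atoms of the nitrone that do.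

What might such a group do from that position? The forecaster reasoned that the phenyl ring would stabilise the starting nitrone by conjugation and that part of this gain would be lost on the way up. The (methoxycarbonyl)methyl group was thought to have no such conjugation to lose. It should only pull electron density through the bonds, and C3 should then be a little more willing to bond to C9. The forecaster concluded that the (methoxycarbonyl)methyl member would react more easily than the phenyl member, and it guessed how wide the gap would be.

The level is ωB97M-V/def2-TZVP//B3LYP-D3(BJ)/def2-SVP in the gas phase, the energies are given in electronic energy and a barrier is counted from the separated molecules, unless something else is named. The members are compared by their endo transition states, and the exo ones are left out. The blind forecast that the (methoxycarbonyl)methyl member would have the lower barrier does not hold: the barrier in electronic energy above the separated molecules at ωB97M-V/def2-TZVP//B3LYP-D3(BJ)/def2-SVP in the gas phase for the phenyl member, 11.5 kcal/mol, is lower than that for the (methoxycarbonyl)methyl member, 14.1 kcal/mol. As for the size of the gap, the blind forecast of 1.5 kcal/mol for the gap by which the (methoxycarbonyl)methyl member would lie below the other, both barriers taken in electronic energy above the separated molecules at ωB97M-V/def2-TZVP//B3LYP-D3(BJ)/def2-SVP in the gas phase, came out 4.1 kcal/mol too large. From one member to the other, the barrier in electronic energy above the separated molecules at ωB97M-V/def2-TZVP//B3LYP-D3(BJ)/def2-SVP in the gas phase of the (methoxycarbonyl)methyl member lies 2.6 kcal/mol above that of the phenyl member.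

A difference in barrier leaves open what the two transition states look like, and that has to be asked bond by bond. Bond orders are Wiberg bond orders in the IAO basis and charges are IAO charges, at B3LYP-D3(BJ)/def2-SVP. Where on the path does each saddle point stand? The transition state is early in both members.

The group on N1 stands next to both C3 and O6. The bonds to ask about are C3-C9, then O6-C4. Has either come a different distance in the two members, and do C3, C9 and C4 carry different charges? The two members are about the same in the share of its change in bond order that C3-C9 has made, the share of its change in bond order that O6-C4 has made, the charge on C3, the charge on C9 and the charge on C4, all at the transition state. How evenly do the two new bonds form in the (methoxycarbonyl)methyl member? C3-C9 and O6-C4 are about equally far along at the transition state of the (methoxycarbonyl)methyl member.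

What of O6, the atom that bonds to C4 and stands right beside the varied group? The optimised structures have -0.45 e on O6 at the transition state of the phenyl member beside -0.43 e on O6 at the transition state of the (methoxycarbonyl)methyl member.

Where does the step end? The reaction energy in electronic energy between the separate, relaxed molecules of the two sides at ωB97M-V/def2-TZVP//B3LYP-D3(BJ)/def2-SVP in the gas phase for the phenyl member, -38.5 kcal/mol, and that for the (methoxycarbonyl)methyl member, -37.6 kcal/mol, are about the same.

And what happens to the two barriers with the energies taken at the level used for the geometries? The barrier in electronic energy above the separated molecules at B3LYP-D3(BJ)/def2-SVP in the gas phase for the phenyl member, 5.6 kcal/mol, and that for the (methoxycarbonyl)methyl member, 6.2 kcal/mol, are about the same.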